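`O=[c:8]1[o:3][c:5](-c2ccc(Cl)cc2)[n:6][s:7]1>>O=[C:8]=[O:3].Clc1ccc([C:5]#[N+:6][S-:7])cc1`

`O=[c:8]1[o:3][c:5](-c2cc(F)cc(F)c2)[n:6][s:7]1>>O=[C:8]=[O:3].Fc1cc(F)cc([C:5]#[N+:6][S-:7])c1`

As drawn, from left to right, either reaction is a loss of carbon dioxide from a 1,3,4-oxathiazol-2-one to a nitrile sulfide.

Both reactions start from the same five-membered heterocycle, and each carries one aryl group on that ring. In the ring, C8 bears the exocyclic carbonyl oxygen and is bonded to O3 and S7; O3 is bonded to C5, C5 to N6 and N6 to S7. In the 4-chlorophenyl member and the 3,5-difluorophenyl member alike, the ring bonds C5-O3 and S7-C8 break, and no new bond forms between separate atoms. C8, O3 and the carbonyl oxygen become carbon dioxide, in which C8-O3 gains double-bond character. C5, N6 and S7 remain joined as the chain of the nitrile sulfide, with C5-N6 drawn as a triple bond, a positive formal charge on N6 and a negative formal charge on S7. The aryl group stands directly on C5, an atom of the breaking bond C5-O3, and it stays on C5 in the product. The two members differ in that aryl group alone. The 4-chlorophenyl member has one chlorine at the para position. The 3,5-difluorophenyl member has two fluorines at the two meta positions. These halogens stand on aryl carbons that are not bonded to C5.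

A gap is called only where it is larger than 1.0 kcal/mol; each structure is the one optimised in the gas phase, with the solvent model added by a single-point calculation; the numbers compared are electronic energies at B3LYP-D3(BJ)/def2-SVP; a barrier means, for both members, the height above the reactant at its lowest located minimum.

The 4-chlorophenyl member comes to a barrier of 34.2 kcal/mol in the gas phase, the 3,5-difluorophenyl member to one of 35.1 kcal/mol; with 0.9 kcal/mol between the two, the barriers are too close to call.

The 4-chlorophenyl member's barrier stands at 33.1 kcal/mol and the 3,5-difluorophenyl member's at 34.3 kcal/mol in a conductor-like polarizable continuum model of acetonitrile; the 4-chlorophenyl member's is the lower by 1.2 kcal/mol.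

Set against the gas phase, the conductor-like model of acetonitrile moves the 4-chlorophenyl member's barrier by -1.1 kcal/mol and the 3,5-difluorophenyl member's by -0.8 kcal/mol; the 3,5-difluorophenyl member's barrier less the 4-chlorophenyl member's makes a gap of +0.9 kcal/mol before the change and of +1.2 kcal/mol after, a move of 0.3 kcal/mol.

Taking the counted pairs of the class together, 189 pairs of 157 reactions, a single barrier moves by a median of 1.1 kcal/mol, the gap of a pair by a median of 0.5 kcal/mol, signs left aside; eight of ten gaps stay within 1.3 kcal/mol; of the 73 pairs with a called gap in the gas phase the order is the same in the conductor-like model of acetonitrile for 51, the other way round for none and too close to call for 22; this pair is one of those counted.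

As for a further pair of this class, the estimate of the gap in the conductor-like model of acetonitrile is the gap in the gas phase, to within 1.3 kcal/mol in eight cases of ten; against a gap's 0.5 kcal/mol, a barrier's own median move is 1.1 kcal/mol: twice as much or more; what is counted is what the change of medium does to a pair's gap, not the error of the continuum model.

Here the gap moves by 0.3 kcal/mol, which is within the allowance of 1.3 kcal/mol; the order of the two is too close to call in the gas phase and called in the conductor-like model of acetonitrile, with the 4-chlorophenyl member the lower.

How often such an estimate holds was counted on some computed cases of the class; for further cases it may hold less often.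

On the same geometries the more reliable ωB97M-V/def2-TZVP gives gas-phase barriers of 42.0 kcal/mol for the 4-chlorophenyl member and 43.3 kcal/mol for the 3,5-difluorophenyl member.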